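`O=[S@@:8]1[O:5][CH2:2][CH:9]=[CH:6][C@H:4]1C1CC1>>O=[S:8]=[O:5].C1CC1/[CH:4]=[CH:6]/[CH:9]=[CH2:2]`

`CC(=O)c1ccc([C@H:4]2[CH:6]=[CH:9][CH2:2][O:5][S@@:8]2=O)cc1>>CC(=O)c1ccc(/[CH:4]=[CH:6]/[CH:9]=[CH2:2])cc1.O=[S:8]=[O:5]`

One class holds both reactions shown: taken from left to right as drawn, either one is a retro-hetero-Diels-Alder loss of sulfur dioxide from a sultine to a diene.

In both reactions the left-hand side is a single molecule, a six-membered ring built from S8, O5, C2, C9, C6 and C4, with one further oxygen double-bonded to S8 and a double bond between C6 and C9. The right-hand side of each holds two molecules: sulfur dioxide, made up of S8, O5 and that further oxygen, and an open-chain diene running C4, C6, C9, C2. Two bonds of the ring break, C4-S8 and C2-O5, and the ring is gone. C4-C6 rises to a double bond, C9-C2 rises to a double bond, O5-S8 rises to a double bond, and C6-C9 drops to a single bond.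

One group is changed from one member to the other, and it sits on C4. In the cyclopropyl member it is a three-membered carbon ring, joined to C4 through one of its carbons. In the 4-acetylphenyl member it is a benzene ring, joined to C4 through one of its carbons, with the acetyl group on the ring carbon opposite that point. The acetyl group stands on no atom whose bonds change, and next to none. On the left-hand side C4 is the ring carbon bonded to S8, so the changed group stands directly on an atom whose bonds change. On the right-hand side it stands on the same atom, now one end of the diene, and C2 is the methylene end at the other.

One definition serves both members: right-hand side less left-hand side, taken between the separate, relaxed molecules of the two sides; structures are not part of the comparison: reactants and products are those optimised at B3LYP-D3(BJ)/def2-SVP for both levels; a difference of 1.0 kcal/mol or less is too close to call; above that, the lower reaction energy is the more negative or less positive one; the four reaction energies are electronic energies, computed for the gas phase.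

Taken at B3LYP/def2-SVP, the reaction energy is 4.9 kcal/mol in the cyclopropyl member's case and 1.8 kcal/mol in the 4-acetylphenyl member's; the difference comes to 3.1 kcal/mol, and the lower value belongs to the 4-acetylphenyl member.

The reaction energies at B3LYP-D3(BJ)/def2-SVP are 13.2 kcal/mol (the cyclopropyl member) and 10.9 kcal/mol (the 4-acetylphenyl member); the difference comes to 2.3 kcal/mol, and the lower value belongs to the 4-acetylphenyl member.

The difference, the 4-acetylphenyl member's reaction energy less the cyclopropyl member's, is what a formal exchange would cost or give: the 4-acetylphenyl member's reaction forwards together with the cyclopropyl member's backwards.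

As the level changes, the cyclopropyl member's reaction energy shifts by +8.3 kcal/mol, the 4-acetylphenyl member's by +9.1 kcal/mol; with its sign, the difference is -3.1 kcal/mol before and -2.3 kcal/mol after the change, 0.8 kcal/mol apart.

In this class, where 240 pairs of 221 reactions are counted, signs aside, the median is 7.8 kcal/mol for a reaction energy's shift and 0.2 kcal/mol for a difference's change, and 0.8 kcal/mol bounds the change in eight pairs out of ten; 129 pairs can be ranked at B3LYP/def2-SVP, and at B3LYP-D3(BJ)/def2-SVP the ranking is unchanged in 121, reversed in none and lost, as too close, in 8; that count includes this pair.

In the case of one more pair from this class, the difference at B3LYP/def2-SVP is kept as the estimate at B3LYP-D3(BJ)/def2-SVP, with 0.8 kcal/mol either way covering eight cases out of ten; of the 129 ranked pairs the ranking survives in 121; single reaction energies are shifted at least twice as much, 7.8 kcal/mol against 0.2 kcal/mol in the median; whether either level is right in itself, these counts do not say.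

For this pair the rule is off by 0.8 kcal/mol, a miss within the 0.8 kcal/mol that covers eight pairs in ten; at B3LYP/def2-SVP as at B3LYP-D3(BJ)/def2-SVP, the lower reaction energy belongs to the 4-acetylphenyl member.

How often such an estimate holds was counted on some computed cases of the class; for further cases it may hold less often.

Oxidised sulfur needs a larger basis than def2-SVP. B3LYP-D3(BJ)/def2-SVP puts the reaction energies too high: on the same geometries ωB97M-V/def2-TZVP gives +7.4 kcal/mol for the cyclopropyl member and +6.0 kcal/mol for the 4-acetylphenyl member.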